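In `CC(C)(C)[CH2:2][S:1][S@@:8](C)=[O:6]>>C[S:8][OH:6].CC(C)(C)[CH:2]=[S:1]` one bond has to be made, H2-O6, and two have to be broken, H2-C2 and S1-S8. The step drawn here, read from left to right, is a syn elimination of a thiosulfinate over five centres, giving a thiocarbonyl compound and a sulfenic acid. The reactant `C[S@@:8](=[O:6])[S:1][CH2:2]C(C)(C)C` is one molecule, a thiosulfinate in which S1-S8 joins the sulfur S1, bound to the methylene carbon C2, to the sulfur S8, which bears a methyl group and the oxygen O6. C2 bears a tert-butyl group and two hydrogens, of which H2 is the one that moves to O6. S8 is a stereocentre as drawn in the reactant and has ceased to be one on the product side. The reacting atoms H2, C2, S1, S8 and O6 form a ring of five atoms at the transition state. The product side holds two molecules. In the sulfenic acid `C[S:8][OH:6]`, O6 carries the former H2 and S8-O6 drops to a single bond. In the thiocarbonyl compound `CC(C)(C)[CH:2]=[S:1]`, C2-S1 rises to a double bond. The geometries, the harmonic frequencies and the energies all come from one level, B3LYP-D3(BJ)/def2-SVP in the gas phase; the two reaction energies told here are taken between the separate, relaxed molecules of the two sides, as the product side's energy less the reactant side's; the class is one in which one molecule becomes two. This step has an electronic reaction energy of 17.3 kcal/mol; with zero-point energy it stands at 15.1 kcal/mol: a correction of -2.2 kcal/mol. The correction is a change in zero-point energy, the energy that every vibration keeps even at absolute zero: where one molecule splits, some of its vibrations turn into translation and rotation of the two parts, which takes from the product side's zero-point energy. Class aside, over 8,144 computed steps in which one molecule becomes two, none larger than 24 non-hydrogen atoms, the corrections have their median at -3.8 kcal/mol; -5.0 kcal/mol to -2.4 kcal/mol holds four in five; without a class to go by, the estimate is the electronic reaction energy less 3.8 kcal/mol, give or take 1.4 kcal/mol. In this class by itself 83 steps are counted: a median correction of -2.5 kcal/mol, with four in five from -2.8 kcal/mol to -2.0 kcal/mol; the step told here stands inside that range. The reaction energy with zero-point energy of a further step of this class is estimated by its electronic reaction energy less 2.5 kcal/mol, the margin being 0.5 kcal/mol, that range's farthest reach from its median; the margins told here describe the correction's spread, not the reaction energy's accuracy. The coarser rule, worked on this step, gives 13.5 kcal/mol where the calculation has 15.1 kcal/mol: 1.6 kcal/mol apart, outside the coarser rule's margin of 1.4 kcal/mol. The class's rule on this step: 17.3 kcal/mol less 2.5 kcal/mol gives 14.8 kcal/mol, 0.3 kcal/mol from the computed 15.1 kcal/mol, inside the class's margin of 0.5 kcal/mol; of the two the class's rule lands nearer.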